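Student: In `FC(F)(F)[C:8]1=[CH:5][C@H:1](c2ccccc2Cl)[O:3]1>>FC(F)(F)[C:8](/[CH:5]=[CH:1]/c1ccccc1Cl)=[O:3]`, which bonds change, and how high is the barrier?

Tutor: Begin with the groups. C8 carries the trifluoromethyl group, and C1 carries a hydrogen and an ortho-chlorophenyl group. C5, with its one hydrogen, stands between them. O3 joins C1 to C8, and this closes a ring of four atoms.

Now compare the two sides of the drawing. One bond breaks, O3-C1. O3-C8 rises to a double bond, C5-C1 rises to a double bond, and C8-C5 drops to a single bond. As drawn, from left to right, this step is a four-electron ring opening of a 2H-oxete.

That leaves some open questions. How long is O3-C1 at the transition state, and how far has each bond come there? Does charge gather on O3 as its link to C1 goes?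

Take the length to begin with. The optimised reactant has O3-C1 at 1.47 Å at the reactant end of the path, and the saddle point structure has O3-C1 at 1.99 Å at the transition state.

Next comes the progress of the bonds. By bond order is meant the Wiberg bond order in the IAO basis, by charge the IAO charge, at B3LYP-D3(BJ)/def2-SVP. O3-C1 has made 50% of its change in bond order at the transition state. The other ring bonds appear as O3-C8 with a bond order of 1.32, C5-C1 with a bond order of 1.15 and C8-C5 with a bond order of 1.54.

For the charge, the calculation places a charge of -0.37 e on O3 at the reactant end of the path and a charge of -0.43 e on O3 at the transition state. Its partner atom has a charge of 0.11 e on C1 at the reactant end of the path and a charge of 0.08 e on C1 at the transition state.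

Where between reactant and product does this structure lie? The saddle point is central, and the path runs in one stage.

Now for your second question, the energy. Unless the sentence names something else, read every energy as electronic energy at ωB97M-V/def2-TZVP on geometries from B3LYP-D3(BJ)/def2-SVP in the gas phase and every barrier as measured from the minimum at the reactant end of the path. The step has to pass a barrier that comes to 21.3 kcal/mol in electronic energy above the minimum at the reactant end of the path at ωB97M-V/def2-TZVP//B3LYP-D3(BJ)/def2-SVP in the gas phase. Where does it end? It finishes with a -25.4 kcal/mol reaction energy in electronic energy between the minima at the two ends of the path at ωB97M-V/def2-TZVP//B3LYP-D3(BJ)/def2-SVP in the gas phase.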